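Which bonds change in the step `O=[S:1]1(=O)[CH2:3][CH:7]=[C:4](c2ccc(Br)cc2)[CH2:8]1>>O=[S:1]=O.Brc1ccc([C:4]([CH:7]=[CH2:3])=[CH2:8])cc1`, and how high is its barrier?

Start from the groups on the reacting atoms. S1 carries two oxygens as a sulfonyl group and is bonded to two methylene carbons, C3 and C8. C4 bears the aryl group, a benzene ring with bromine para to the point of attachment. C7 carries one hydrogen and is joined to C4 by the only double bond of the ring. C8 stands between S1 and C4, and C3 stands between S1 and C7, so each methylene group links the sulfur to one end of that double bond.

The reactant is a single five-membered ring of one sulfur and four carbons. The products are two separate molecules: sulfur dioxide `O=[S:1]=O` and the open-chain diene `[CH2:3]=[CH:7][C:4](=[CH2:8])c1ccc(Br)cc1`. The sulfur keeps both of its oxygens and leaves the ring with them, so both of its bonds to carbon must go. C3-S1 breaks. C8-S1 breaks. The four carbons stay joined as one chain, in the order C3, C7, C4, C8. In the drawn product, the double bonds stand at the two ends of this chain, and the bond in its middle is single. C3-C7 rises to a double bond. C4-C8 rises to a double bond. C7-C4 drops to a single bond. The aryl group stays on C4, and its bromine stays on the benzene ring. C3 and C8 both end as terminal methylene groups, each with its two hydrogens.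

No structure was relaxed in a solvent: each number there rests on single points at the gas-phase geometries and is set against the gas phase; energies are electronic, at B3LYP-D3(BJ)/def2-SVP, the barrier counted from the minimum at the reactant end of the path; 0.5 kcal/mol or less counts as about the same.

The calculation gives this step a barrier of 20.0 kcal/mol in the gas phase.

For acetonitrile, the conductor-like model raises the barrier by 1.6 kcal/mol; SMD raises it by 1.8 kcal/mol.

For toluene, the conductor-like model raises the barrier by 1.0 kcal/mol; SMD raises it by 1.0 kcal/mol.

Acetonitrile leaves the barrier 0.6 kcal/mol above where toluene leaves it, both in the conductor-like model.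

The charges are IAO charges.

The labelled atoms are the sulfur S1 and the four chain carbons C3, C7, C4 and C8, where C3-S1 breaks, C8-S1 breaks, C3-C7 rises to a double bond, C4-C8 rises to a double bond and C7-C4 drops to a single bond.

Signs aside, the labelled atoms bear 0.62 e less charge at the transition state than at the reactant end of the path.

In every 100 steps computed alike whose labelled atoms bear over 0.10 e less charge, signs aside, at the transition state, acetonitrile in the conductor-like model lowers the barrier in 31, raises it in 33 and leaves it about the same in 36: this step belongs to the 33 with the higher barrier; in SMD acetonitrile raises this step's barrier. B3LYP-D3(BJ)/def2-SVP puts this step's gas-phase barrier too low: on the same geometries ωB97M-V/def2-TZVP gives 33.7 kcal/mol.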